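Two drawings, and I read them before anything else. `C[C@H:5]1C[NH:4][C@H]1C#N>>C[C-:5]1C[NH2+:4][C@H]1C#N` is the first reaction and `C[C:8](=O)[O:9]N[N:10]=[O:1]>>C[C:8](=O)[O:1][n:10]1[nH][o:9]1` is the second reaction. They share no atom and no label. I take them one at a time.

The first reaction. What goes in is `C[C@H:5]1C[NH:4][C@H]1C#N`. One molecule. I walk round it. There is a ring of four atoms, three carbons and one nitrogen. A methyl group hangs on one ring carbon. This carbon is C5, and it also carries one hydrogen, the one in the bond C5-H5 that breaks. Next round the ring comes a methylene group. Then the nitrogen, N4, which carries one hydrogen of its own. Then a ring carbon with a cyano group and one hydrogen. It joins back to C5, and the ring is shut. I note that C5 and N4 share no bond. Each of them is joined to both of the other two ring carbons.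

Now the change. C5-H5 breaks. N4-H5 forms. One bond breaks, one forms, and the same hydrogen is in both. The skeleton is left alone: the ring stays, the methyl group stays, the cyano group stays. What comes out is `C[C-:5]1C[NH2+:4][C@H]1C#N`. I check the charges in the drawing. C5 has given up its hydrogen and is drawn with a formal negative charge. N4 now carries two hydrogens and is drawn with a formal positive charge. The molecule as a whole stays neutral. The wedge mark at C5 is gone in the product drawing; the one at the carbon with the cyano group remains.

I count the bonds to hydrogen at the start while I am here. Three in the methyl group, one on C5, two in the methylene group, one on N4, one on the carbon with the cyano group. Eight. What does it take to carry the hydrogen from C5 to N4?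

The level is ωB97M-V/def2-TZVP on geometries from B3LYP-D3(BJ)/def2-SVP in the gas phase throughout; each barrier is counted from the minimum at the reactant end of the path. Temperature 298.15 K; zero-point and thermal terms from a frequency calculation at B3LYP-D3(BJ)/def2-SVP. The barrier of the first reaction, kind by kind, in kcal/mol: 79.9 (electronic energy), 76.1 (with zero-point energy), 76.0 (enthalpy), 76.2 (free energy, harmonic, 1 atm), 76.2 (free energy, low modes after Grimme, 1 M).

On to the second reaction. What goes in is `C[C:8](=O)[O:9]N[N:10]=[O:1]`. Again one molecule, now an open chain. I read it from the left. A methyl group. Then C8, a carbonyl carbon with its double-bonded oxygen. These two make an acetyl group. C8 is tied to the oxygen O9. O9 is tied to a nitrogen with one hydrogen. This nitrogen is tied to N10. N10 carries a double bond to O1, the end of the chain. The acetyl group sits at one end and the nitroso group at the other, with O9 and the nitrogen that bears the hydrogen in between.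

Now the change. C8-O1 forms. O9-N10 forms. C8-O9 breaks. N10-O1 drops to a single bond. Two bonds form and one breaks. The reacting atoms C8, O9, N10 and O1 form a ring of four atoms at the saddle point. I trace the acetyl group: it lets go of O9 and takes hold of O1. I trace O9: freed from C8, it takes hold of N10. What comes out is `C[C:8](=O)[O:1][n:10]1[nH][o:9]1`. A ring of three atoms is there at the end, and it was absent at the start. Its members are O9, N10 and the nitrogen with the hydrogen. The acetyl group now hangs on O1, outside the new ring. Every hydrogen is where it was. I count the bonds to hydrogen again. Three in the methyl group, one on the nitrogen between O9 and N10. Four.

The second reaction's barrier in kcal/mol: electronic energy 78.5; with zero-point energy 76.8; enthalpy 76.5; free energy (harmonic, 1 atm) 78.0; free energy (low modes after Grimme, 1 M) 77.5. From 1 atm to 1 M neither free-energy barrier moves: in each reaction one species becomes one saddle point. The low modes' treatment after Grimme moves the first reaction's barrier by about 0.0 and the second's by about -0.4 kcal/mol in the last step, apart from the standard state.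

Now the two drawings next to each other. Alike: each keeps all its atoms. Each bears a methyl group and a nitrogen with a hydrogen on it. Each has a nitrogen among the atoms whose bonds change. Unlike, in several ways. The ring compound holds carbon, nitrogen and hydrogen; the acetyl compound brings three oxygens as well. The ring compound starts with a ring and keeps it; the chain starts open and ends with a ring. One product is drawn with two formal charges, the other with none. In one drawing two bonds change. In the other, four.

Read off the drawings, one or more of the bonds that form or break in the first reaction end at a hydrogen atom, in the second reaction none does; both start from one molecule and end as one. My ring compound hands a hydrogen from C5 to N4 inside one molecule, and among the 624 reactions from one molecule, where a hydrogen goes from carbon to nitrogen, the zero-point step has a median of -3.9 and its first and last tenth at -4.9 and -3.1 kcal/mol: the first reaction's, -3.8 kcal/mol, lies between these two tenths. The acetyl shift has C8, O9, N10 and O1 as its reacting atoms, and the second reaction's zero-point step, -1.7 kcal/mol, lies between the first and the last tenth of the 2,894 reactions from one molecule with no hydrogen among the atoms whose bonds form or break, whose changing bonds close a ring of four: median -1.9, first and last tenth -3.3 and -0.8 kcal/mol. Hydrogen shift beside acetyl shift: zero-point energy shifts the first reaction's barrier by -3.8 and the second reaction's by -1.7 kcal/mol; 2.1 kcal/mol lies between the two steps, and the lower one is the first reaction's. Eight bonds to hydrogen stand in the drawing of the ring compound, four in the acetyl compound's; above 2,500 cm-1 the first reaction has eight modes in the reactant and seven at the saddle point, the second four and four; in both the first count equals the number of bonds to hydrogen atoms; in the first reaction one bond to hydrogen breaks, C5-H5, and one such mode is missing at the saddle point; in the second reaction none breaks and none is missing. With the bonds to hydrogen taken apart from everything else in each molecule, the modes above 2,500 cm-1 move the first reaction's barrier by -4.8 and the second's by -0.4 kcal/mol: the first reaction's part is the lower by 4.4 kcal/mol; all other modes together move the first's by +1.0 and the second's by -1.3 kcal/mol. In my pair a hydrogen moves on one side and an acetyl group on the other, and in this pair, as in 79 of 100 of its kind, the lower zero-point step is that of the reaction with a hydrogen among the atoms whose bonds form or break. The modes above 2,500 cm-1 are the stretches of the bonds to hydrogen; in the first reaction the one such bond that breaks has no stretch of that kind at the saddle point: it has become the motion over the barrier, which carries no zero-point energy: so the first reaction's barrier with zero-point energy falls. Ring compound and acetyl compound, one beside the other: the first reaction's barrier is the higher by 1.4 kcal/mol in electronic energy and the lower by 1.3 kcal/mol in free energy (low modes after Grimme, 1 M): the two have changed places.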